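Let us put the two lactones on the board side by side: the tert-butyl member `CC(C)(C)[C@H:7]1[CH:3]=[CH:9][CH2:8][O:4][C:6]1=O` and the cyclopropyl member `O=[C:6]1[O:4][CH2:8][CH:9]=[CH:3][C@H:7]1C1CC1`. Each is a six-membered ring with one carbon-carbon double bond and a lactone carbonyl. Going round it we meet C7, C3, C9, C8, O4 and C6, and the double bond is C3-C9. The one thing that differs is the group on C7, and C7 is itself a reacting atom: it loses its bond to C6. For the tert-butyl member we write `CC(C)(C)[C@H:7]1[CH:3]=[CH:9][CH2:8][O:4][C:6]1=O>>CC(C)(C)/[CH:7]=[CH:3]/[CH:9]=[CH2:8].O=[C:6]=[O:4]`, and for the cyclopropyl member `O=[C:6]1[O:4][CH2:8][CH:9]=[CH:3][C@H:7]1C1CC1>>O=[C:6]=[O:4].C1CC1/[CH:7]=[CH:3]/[CH:9]=[CH2:8]`. Two bonds break, C7-C6 and C8-O4. C7-C3 and C9-C8 each rise to a double bond, C3-C9 drops to a single bond, and O4-C6 rises to a double bond as carbon dioxide leaves. What remains of the ring is a conjugated diene with the group at its C7 end.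

What might a group on C7 do to the barrier? From the structures one would expect C7 to flatten as its bond to C6 goes. The forecaster reasoned that a cyclopropyl group would overlap through its bent ring bonds with the p orbital developing on C7. It thought that a tert-butyl group would be a weaker partner for that orbital. The forecaster reasoned that the tert-butyl group would find some relief from the carbonyl as C7 flattens, and it judged that relief to be small. The forecaster concluded that the cyclopropyl effect should outweigh that relief. The forecaster expected the cyclopropyl member to have the lower barrier by a small margin.

Energies are given in electronic energy at ωB97M-V/def2-TZVP//B3LYP-D3(BJ)/def2-SVP in the gas phase, unless something else is named, and a barrier is counted from the reactant at its lowest located minimum. On the order of the two barriers, the blind forecast that the cyclopropyl member would have the lower barrier holds: the barrier in electronic energy above the reactant at its lowest located minimum at ωB97M-V/def2-TZVP//B3LYP-D3(BJ)/def2-SVP in the gas phase for the cyclopropyl member, 44.3 kcal/mol, is lower than that for the tert-butyl member, 46.0 kcal/mol. Side by side, the barrier in electronic energy above the reactant at its lowest located minimum at ωB97M-V/def2-TZVP//B3LYP-D3(BJ)/def2-SVP in the gas phase of the tert-butyl member lies 1.7 kcal/mol above that of the cyclopropyl member. The blind forecast of 1.5 kcal/mol for the gap by which the cyclopropyl member would lie below the other, both barriers taken in electronic energy above the reactant at its lowest located minimum at ωB97M-V/def2-TZVP//B3LYP-D3(BJ)/def2-SVP in the gas phase, came out 0.2 kcal/mol too small, which counts as a hit.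

Now the transition states themselves. The group stands on C7. The bond to ask about next is C7-C6, and beside it the other breaking bond, C8-O4. The bond orders are of Wiberg's kind, in the IAO basis and the charges are IAO charges, at B3LYP-D3(BJ)/def2-SVP. How far has each bond gone, and what do the reacting atoms carry? In the optimised structures, the two members are about the same in the C7-C6 distance, the C8-O4 distance, the charge on C7, the charge on C8, the charge on O4 and the charge on C6, all at the transition state. Within each member we can then set the two breaking bonds against each other. At the transition state of the tert-butyl member, C8-O4 is further along than C7-C6. For the other member, C8-O4 is further along than C7-C6 at the transition state of the cyclopropyl member. And where on the path does each saddle point sit? The transition state is central in both members. Where does each step end? Carrying the ring all the way to the diene and carbon dioxide, the reaction energy in electronic energy between the separate, relaxed molecules of the two sides at ωB97M-V/def2-TZVP//B3LYP-D3(BJ)/def2-SVP in the gas phase for the tert-butyl member, -0.1 kcal/mol, is higher than that for the cyclopropyl member, -1.9 kcal/mol. Returning to the two barriers, the barrier in electronic energy above the reactant at its lowest located minimum at B3LYP-D3(BJ)/def2-SVP in the gas phase for the tert-butyl member, 40.6 kcal/mol, is higher than that for the cyclopropyl member, 38.8 kcal/mol.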